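Look at what sits on the reacting atoms in `C[c:7]1[n:11][n:1][cH:5][n:3][n:10]1.C[Se][CH:9]=[CH2:4]>>C[Se][C@H:9]1[C@H:5]2[N:1]=[N:11][C@:7](C)([N:10]=[N:3]2)[CH2:4]1`. On the left stands a ring of four nitrogens and two carbons, and those two carbons differ: C7 carries a methyl group, C5 carries a hydrogen. Each has two ring nitrogens as neighbours, N10 and N11 at C7, N1 and N3 at C5. The partner is a vinyl group on selenium, and the selenium bears a methyl group of its own. Which end is which? C9 carries the selenium and a hydrogen, and C4 is the methylene end with two hydrogens.

What joins to what? On the right-hand side C4 is bonded to C7 and C9 to C5, so the methylene end is joined to the methyl-bearing ring carbon, and the selenium-bearing carbon is joined to the ring carbon that carries the hydrogen. Two bonds form, C7-C4 and C5-C9. What happens to the rest? C4-C9 drops to a single bond. Around the ring, C7-N10, C7-N11, N3-C5 and N1-C5 drop to single bonds, and N10-N3 and N11-N1 rise to double bonds.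

Now count the neighbours in `C[Se][C@@H:9]1[CH2:4][C@:7]2(C)[N:11]=[N:1][C@H:5]1[N:3]=[N:10]2`. C7 has four: the methyl carbon, N10, N11 and C4. C5 has four as well: its hydrogen, N1, N3 and C9. These two carbons are the bridgeheads of a bicyclic frame with three bridges of two atoms each, N11-N1, N10-N3 and C4-C9. Does any nitrogen leave? No: all four stay in the product, and the selenium group stays on C9.

How high is the barrier to this step? Energies are electronic, at B3LYP-D3(BJ)/def2-SVP; the barrier is counted from the complex of the two partners; each number in a solvent rests on single points at the gas-phase geometries and is set against the gas phase; 0.5 kcal/mol or less counts as about the same. The calculation gives the step a barrier of 18.1 kcal/mol in the gas phase. The conductor-like model lowers the barrier by 2.2 kcal/mol in acetonitrile and lowers it by 1.1 kcal/mol in toluene. SMD lowers the barrier by 1.7 kcal/mol in acetonitrile and raises it by 0.1 kcal/mol in toluene: the second counts as about the same as in the gas phase. Between the conductor-like model and SMD the barrier differs most for toluene: by 1.2 kcal/mol, SMD's being the higher. By charge is meant the IAO charge. The labelled atoms, as drawn, are the ring atoms C7, N11, N1, C5, N3 and N10 and the vinyl carbons C9 and C4, and at them C7-C4 and C5-C9 form, C4-C9, C7-N10, C7-N11, N3-C5 and N1-C5 drop to single bonds, and N10-N3 and N11-N1 rise to double bonds. Signs aside, the labelled atoms bear 0.11 e less charge at the transition state than at the reactant end of the path. Of every 100 steps computed alike whose labelled atoms bear over 0.10 e less charge, signs aside, at the transition state, acetonitrile in the conductor-like model lowers the barrier in 31, leaves it about the same in 35 and raises it in 34: this step is one of the 31 with the lower barrier; in SMD acetonitrile lowers this step's barrier.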